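`c1coc(-[c:1]2[n:5][n:10][cH:7][n:6][n:9]2)n1.[CH:4]#[CH:8]>>c1coc([C@@:1]23[N:5]=[N:10][C@@H:7]([N:6]=[N:9]2)[CH:4]=[CH:8]3)n1`

`C1CC1[c:1]1[n:5][n:10][cH:7][n:6][n:9]1.[CH:4]#[CH:8]>>C1CC1[C@@:1]12[N:5]=[N:10][C@@H:7]([N:6]=[N:9]1)[CH:4]=[CH:8]2`

One class holds both reactions shown: taken from left to right as drawn, either one is a Diels-Alder reaction of an azine with an alkyne.

One group separates the two reactions: the substituent on C1 is an oxazol-2-yl ring in the oxazol-2-yl member and a cyclopropyl ring in the cyclopropyl member. The left-hand side of each holds two molecules: ethyne and a six-membered ring of four nitrogen atoms and two carbon atoms. That ring runs C1, N5, N10, C7, N6, N9, and the triple bond of ethyne is C4-C8. The right-hand side holds one bicyclic molecule, in which C1 and C7 are the bridgeheads, linked by the three bridges N5-N10, N6-N9 and C8-C4. Two bonds form, C1-C8 and C7-C4. No bond is gone outright: each bond of the left-hand side is still present on the right-hand side, in some cases with its drawn order altered. C4-C8 drops to a double bond. N10-N5 and N6-N9 rise to double bonds. C1-N5, N9-C1, C7-N6 and C7-N10 drop to single bonds. The changed group stands directly on C1 on both sides, and C1 is an atom whose bonds change. On the right-hand side, C1 carries that group, N5, N9 and C8. C7, the atom of the other new bond, stands three bonds away from C1.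

The four numbers rest on the structures optimised in the gas phase; either member's reaction energy is a difference between the separate, relaxed molecules of the two sides: right-hand side less left-hand side; lower means further towards the negative; at 1.0 kcal/mol or less apart, two reaction energies are too close to call; neither the kind of energy nor the level changes: each number is an electronic reaction energy at B3LYP-D3(BJ)/def2-SVP.

For the reaction energy in the gas phase the calculation returns -43.2 kcal/mol for the oxazol-2-yl member and -38.8 kcal/mol for the cyclopropyl member; the difference comes to 4.4 kcal/mol, and the lower value belongs to the oxazol-2-yl member.

The oxazol-2-yl member's reaction energy in a conductor-like polarizable continuum model of toluene amounts to -39.9 kcal/mol, the cyclopropyl member's to -36.6 kcal/mol; the difference comes to 3.3 kcal/mol, and the lower value belongs to the oxazol-2-yl member.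

The difference, the cyclopropyl member's reaction energy less the oxazol-2-yl member's, is itself a reaction energy: that of a formal exchange, the cyclopropyl member's reaction run forwards and the oxazol-2-yl member's run backwards.

The step from the gas phase to the conductor-like model of toluene changes the reaction energy of the oxazol-2-yl member by +3.3 kcal/mol and that of the cyclopropyl member by +2.2 kcal/mol; the difference reads +4.4 kcal/mol in the gas phase and +3.3 kcal/mol in the conductor-like model of toluene and so changes by 1.1 kcal/mol.

Within the class (100 counted pairs from 84 reactions), signs aside, the median is 1.9 kcal/mol for a reaction energy's shift and 0.2 kcal/mol for a difference's change, and 0.4 kcal/mol bounds the change in eight pairs out of ten; a lower member is named in the gas phase in 82 pairs; in the conductor-like model of toluene that member stays lower in 78, gives way in none, and the call is too close in 4; this pair is one of the pairs counted for the class.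

For one more pair from the class, carry the difference in the gas phase over unchanged; eight times out of ten the difference in the conductor-like model of toluene lies within 0.4 kcal/mol of that; of the 82 ranked pairs the ranking survives in 78; for a single reaction energy the median shift is 1.9 kcal/mol: at least twice a difference's 0.2 kcal/mol; the counts compare one setting with the other and give no verdict on the continuum model.

In this pair the difference changes by 1.1 kcal/mol, outside the rule's 0.4 kcal/mol; the oxazol-2-yl member stays the lower member, in the gas phase and in the conductor-like model of toluene.

How often such an estimate holds was counted on some computed cases of the class; for further cases it may hold less often.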